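At the reactant end of the path stands `N#[C:4][NH:5][C:3](N)=[O:6]`, with every bond as drawn. The atom N5 carries one hydrogen and is joined to two carbon atoms: to C4, the carbon of the cyano group, and to C3, the carbonyl carbon. C3 in turn bears an amino group and the doubly bonded oxygen O6. The product is `[H]/[N:5]=[C:3](\N)[O:6][C:4]#N`, in which the cyano group is attached to oxygen. A reading of the two structures side by side gives the list of changes. C4-O6 forms. N5-C4 breaks. N5-C3 rises to a double bond, and C3-O6 drops to a single bond. The hydrogen on N5 stays where it is, and so does the amino group on C3. The cyano carbon thus moves from one end of the unit N5, C3, O6 to the other end, and at the transition state the reacting atoms C4, N5, C3 and O6 form a ring of four atoms.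

Three questions are open. How high is the barrier of such a shift through a four-membered ring? Where on the path does the transition state lie? And how far have C4-O6 and N5-C4 each come at the points along the way?

Two conventions are needed for the walk along the path. On the energies: energies are given in electronic energy at B3LYP-D3(BJ)/def2-SVP in the gas phase, unless something else is named, and a barrier is counted from the minimum at the reactant end of the path. On the bonds: the bond orders are of Wiberg's kind, in the IAO basis.

The place to look at near the start of the stretch is the distance between the cyano carbon and the oxygen, next to the bond that still holds C4 on nitrogen: at 1% of the stretch of the path in which the bonds change the electronic energy at B3LYP-D3(BJ)/def2-SVP in the gas phase is 20.1 kcal/mol above the minimum at the reactant end of the path, with C4-O6 at 2.12 Å (bond order 0.06), N5-C4 at 1.37 Å (1.10).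

The next thing to ask about is the top of the profile. According to the calculation, the transition state lies at 56% of the stretch of the path in which the bonds change. As to its character, judged by how far the bond changes have come, the transition state is central. The geometry there is again described by the same two distances around C4: at 56% of the stretch of the path in which the bonds change the electronic energy at B3LYP-D3(BJ)/def2-SVP in the gas phase is 58.8 kcal/mol above the minimum at the reactant end of the path, with C4-O6 at 1.52 Å (bond order 0.72), N5-C4 at 1.69 Å (0.58). For each of the two bonds the calculation also marks its own midpoint: C4-O6 is half changed at 46% of the stretch of the path in which the bonds change, and N5-C4 is half changed at 56% of that stretch. As to the shape of the profile, the path runs in one stage.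

Beyond the saddle point the matter of interest is what remains of the contact between C4 and N5, and what the link from C4 to O6 has become: at 76% of the stretch of the path in which the bonds change the electronic energy at B3LYP-D3(BJ)/def2-SVP in the gas phase is 51.8 kcal/mol above the minimum at the reactant end of the path, with C4-O6 at 1.40 Å (bond order 0.94), N5-C4 at 1.92 Å (0.27).

There remains the height of the profile. The path itself has a barrier of 58.8 kcal/mol in electronic energy above the minimum at the reactant end of the path at B3LYP-D3(BJ)/def2-SVP in the gas phase. A single-point energy on the same geometries yields a barrier of 57.2 kcal/mol in electronic energy above the minimum at the reactant end of the path at ωB97M-V/def2-TZVP//B3LYP-D3(BJ)/def2-SVP in the gas phase.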